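Look at what sits on the reacting atoms in `C[C:9](C)=[N+:7]=[N-:3].C/[CH:2]=[CH:8]/CO>>C[C:9]1(C)[N:7]=[N:3][C@@H:8](CO)[C@@H:2]1C`. C9 carries two methyl groups and no hydrogen. N7 is bonded to C9 and to N3 and bears the positive formal charge. N3 stands at the end of the chain, bears the negative formal charge and carries no group at all. In the other molecule, C2 and C8 are the two carbons of the double bond, and each holds one hydrogen. C2 carries a methyl group. C8 carries a hydroxymethyl group, a methylene group that ends in a hydroxyl group, so the alcohol oxygen stands two bonds away from C8. The methyl group on C2 and the hydroxymethyl group on C8 are drawn trans across the double bond.

As drawn, from left to right, this step is a 1,3-dipolar cycloaddition of a diazo compound to an alkene.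

Now take the bonds one at a time, as you would when checking a drawn scheme. C9-C2 forms. N3-C8 forms. Those are the two bonds that form, and they join the two ends of one molecule to the two ends of the other: C9 pairs with C2, and N3 pairs with C8. C9-N7 drops to a single bond. C2-C8 drops to a single bond. No bond breaks as drawn, and every atom keeps the groups it came with. Between the two nitrogens the drawn product shows a double bond, and neither nitrogen carries a formal charge there.

The product is a five-membered ring. Walking round it from C9, you pass N7, N3, C8 and C2, and then return to C9. The pairing puts the carbon with the two methyl groups right beside the carbon with the single methyl group, so three methyl groups sit on neighbouring ring carbons. C8, with its hydroxymethyl group, is bonded to N3. C9 now holds two methyl groups, C2 and N7. C2 and C8 each keep one hydrogen and are drawn as stereocentres in the product. The three methyl groups and the hydroxymethyl group come through unchanged as drawn.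

Energies are electronic, at B3LYP-D3(BJ)/def2-SVP in the gas phase, counted from the complex of the two partners; how far a bond has come means the share made of its change in Wiberg bond order between the path's two ends. 17.9 kcal/mol up to the saddle point, -29.4 kcal/mol from end to end of the path. The saddle point has C9-C2 at 2.28 Å (bond order 0.33) and N3-C8 at 2.29 Å (bond order 0.29). On the mean the two forming bonds have come 32% of their way at the saddle point; the 657 steps of its class computed alike show a median of 34%, eight of ten between 27% and 39%: this step lies inside that span. These steps split at their median reaction energy, -23.3 kcal/mol: the more downhill half has its saddle points at a median of 32%, the other half at 37%: in this class the bonds have come less far at the saddle points of the more downhill steps; this step is of the more downhill half. From class to class: of the 87 classes computed alike, the third whose median reaction energies are the most downhill (-107.9 kcal/mol to -31.5 kcal/mol) has its classes' saddle points at a median of 27%, the middle third 39%, the third at the uphill end (-9.5 kcal/mol to +39.7 kcal/mol) 51%; this step's class, at -23.3 kcal/mol, is of the middle third; for related steps textbooks know this direction, the more downhill the earlier the saddle point, as the Hammond postulate. A next step of this step's class has 7 points to allow for around the class's median: eight of ten or more of its steps keep within that; less far the more downhill that next step is. For steps of this kind the more reliable ωB97M-V/def2-TZVP puts the reaction energy about 8 kcal/mol lower than B3LYP-D3(BJ)/def2-SVP does, which would make it about -37 kcal/mol for this step. At ωB97M-V/def2-TZVP the median reaction energy for this step's class would be about -31 kcal/mol in place of -23.3 kcal/mol.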